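Question: in `C[C:1](C)=[O+:7][O-:8].Fc1ccccc1CC[SH:6]>>C[C:1](C)([O:7][OH:8])[S:6]CCc1ccccc1F`, which bonds have to be made and broken, and what stands at the reacting atoms on each side?

C1-S6 and O8-H6 have to be made, and S6-H6 has to be broken. As drawn, from left to right, this step is an addition of the S-H bond of a single thiol molecule across a carbonyl oxide, computed in the gas phase.

On the left stand two separate molecules. One, `C[C:1](C)=[O+:7][O-:8]`, is the carbonyl oxide: a chain of three atoms, C1, O7 and O8, with a double bond drawn between C1 and O7. Formal charges are drawn on this chain, plus on O7 and minus on the terminal O8. C1 carries two methyl groups and no hydrogen. The other molecule, `Fc1ccccc1CC[SH:6]`, is the thiol: S6 carries H6 and stands at the end of a two-carbon chain. The far end of that chain is attached to a benzene ring, and a fluorine sits on the ring carbon next to the point of attachment.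

On the right stands one molecule, `C[C:1](C)([O:7][OH:8])[S:6]CCc1ccccc1F`. The new bond C1-S6 joins the carbon of the carbonyl oxide to the sulfur of the thiol. The new bond O8-H6 makes the terminal oxygen the end of a hydroperoxide group. S6-H6 is lost, and S6 is now a sulfide sulfur between C1 and the two-carbon chain. C1-O7 drops to a single bond, and the drawing of the product has no formal charge on O7 or O8. C1 and O8, the two ends of the three-atom chain, each take one new bond, while S6 exchanges H6 for C1.

The level is B3LYP-D3(BJ)/def2-SVP in the gas phase, for geometries and harmonic frequencies too; each reaction energy is the difference between the separate, relaxed molecules of the two sides: what the product side has, less what the reactant side has; throughout this class two molecules become one; each species counts as an ideal gas at 1 atm, 298.15 K; what is called the entropy term is minus the temperature times the change of entropy: plus where entropy is lost, minus where it is gained. This step has an electronic reaction energy of -42.9 kcal/mol; in free energy it stands at -25.1 kcal/mol: a correction of +17.8 kcal/mol. Two molecules end as one, so free motion has turned into vibration: the entropy term alone comes to +13.9 kcal/mol; the remaining +3.9 kcal/mol of the correction comes from zero-point energy and thermal enthalpy. Across all classes, over 30,148 computed steps in which two molecules become one (none larger than 28 non-hydrogen atoms), the middle one of the corrections is +18.1 kcal/mol; four in five stay between +16.0 kcal/mol and +19.8 kcal/mol; for a similar step of a class not counted here the rule by the count of molecules says: add 18.1 kcal/mol to its electronic reaction energy; margin 2.1 kcal/mol. That count is mostly of cycloadditions, though, and a whole class of any kind can lie outside its margin, often at about 15 kcal/mol. The 92 steps counted for this class have their median correction at +17.8 kcal/mol, and four in five of the corrections lie between +17.0 kcal/mol and +19.1 kcal/mol; the step told here stands inside that range. The class's rule gives a further step's reaction energy in free energy as its electronic reaction energy plus 17.8 kcal/mol, and its margin is 1.3 kcal/mol, and at least four in five of the counted corrections lie that near the median; what the margin covers is the correction's spread, not the error of a reaction energy. On this step the rule by the count of molecules gives -24.8 kcal/mol against -25.1 kcal/mol computed: 0.3 kcal/mol apart, inside the count's margin of 2.1 kcal/mol. The class's rule on this step: -42.9 kcal/mol plus 17.8 kcal/mol gives -25.1 kcal/mol, which is the computed value to the tenth; of the two the class's rule lands nearer.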